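In `Clc1ccc([C:1]([CH:5]=[C:7]=[O:8])=[O:6])cc1.C[C:2]#[C:3]C>>C[c:2]1[o:6][c:1](-c2ccc(Cl)cc2)[cH:5][c:7](=[O:8])[c:3]1C` the bonds to be made are O6-C2 and C7-C3. The step drawn here, read from left to right, is a [4+2] cycloaddition of an alpha-oxoketene with an alkyne to a 4H-pyran-4-one. The molecule `[O:8]=[C:7]=[CH:5][C:1](=[O:6])c1ccc(Cl)cc1` is the alpha-oxoketene. Its C1 is a ketone carbon: it holds O6 by a double bond, bears a phenyl ring with a chlorine para to the point of attachment, and is joined to C5 by a single bond. C5 carries one hydrogen and is double bonded to C7, and C7 is double bonded to O8, giving the ketene end of the molecule. The molecule `C[C:2]#[C:3]C` is the alkyne: C2 and C3 are held by a triple bond, and each carries one methyl group, so both alkyne carbons bear the same substituent. O6 and C7 are the two atoms of the oxoketene that take up the alkyne, O6 at C2 and C7 at C3. The chain between them reorganises its bonds. O6-C1 drops to a single bond. C1-C5 rises to a double bond. C5-C7 drops to a single bond. C2-C3 drops to a double bond. Each of these pairs of atoms stays joined. The product `C[c:2]1[o:6][c:1](-c2ccc(Cl)cc2)[cH:5][c:7](=[O:8])[c:3]1C` has a new ring of six atoms, with O6 as the ring oxygen. C2 and C3 each keep their methyl group, C1 keeps the chlorophenyl ring, C5 keeps its hydrogen, and C7 is now the ring carbonyl carbon, with O8 as its oxygen. Electronic energies in the gas phase, barriers from the separated molecules; both levels on geometries from B3LYP-D3(BJ)/def2-SVP. The barrier of this step: 21.7 kcal/mol at M06-2X/def2-TZVP; 20.6 kcal/mol at ωB97M-V/def2-TZVP; the move, -1.1 kcal/mol. Over 47 steps of the class, computed alike, that change has a median of -0.8 kcal/mol; its middle eight tenths run from -1.6 kcal/mol to -0.2 kcal/mol: this step lies inside that span. What to allow for on a next step of this class computed alike: 0.8 kcal/mol around the barrier at M06-2X/def2-TZVP with the class's median added, as in eight of ten or more of these steps. Tried on this step: 20.9 kcal/mol expected, 20.6 kcal/mol found at ωB97M-V/def2-TZVP: off by 0.3 kcal/mol, inside the allowance.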